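Two bonds have to go in `C[C@H](Cc1ccccc1)[c:6]1[n:9][s:8][c:4](=O)[o:1]1>>C[C@H](Cc1ccccc1)[C:6]#[N+:9][S-:8].O=[C:4]=[O:1]`, C6-O1 and S8-C4, and nothing new has to be joined up: the other two bonds that change, C6-N9 and C4-O1, are already there and gain bond order. The reaction needs no partner: one molecule goes in and two come out.

The starting material is a five-membered ring holding one oxygen, one sulfur, one nitrogen and two carbons. Walk round it: O1 is bonded to C4, C4 to S8, S8 to N9, N9 to C6, and C6 back to O1. C4 carries a carbonyl oxygen outside the ring, which gives it three bonded heteroatoms. C6 carries the side chain, a tertiary carbon bearing a methyl group and a benzyl group. That side chain holds the stereocentre and the phenyl ring, and none of its bonds change in this reaction.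

Now cut the ring at C6-O1 and S8-C4, and it comes apart into two fragments. One holds C4, O1 and the carbonyl oxygen. That fragment is carbon dioxide, and C4-O1 rises to a double bond in it. The other holds C6, N9 and S8, with the side chain still on C6. That fragment is a nitrile sulfide: C6-N9 is drawn as a triple bond, N9 bears a formal plus charge and S8 a formal minus charge, and S8 is left bonded to N9 alone. The ring as drawn bears no formal charges.

Anyone planning to use this ring as a source of the nitrile sulfide has one practical question. How high is the barrier to that break-up?

Each number in a solvent rests on single points at the gas-phase geometries, in electronic energy at B3LYP-D3(BJ)/def2-SVP, and is set against the gas phase; the barrier is counted from the minimum at the reactant end of the path; up to 0.5 kcal/mol counts as about the same. For this step the calculation finds a barrier of 32.8 kcal/mol in the gas phase. In acetonitrile the conductor-like model lowers the barrier by 2.4 kcal/mol and SMD lowers it by 2.8 kcal/mol. In toluene the conductor-like model lowers the barrier by 1.3 kcal/mol and SMD lowers it by 1.4 kcal/mol. In the conductor-like model the barrier comes out 1.1 kcal/mol lower in acetonitrile than in toluene. Charges are IAO charges. The labelled atoms are the ring atoms O1, C4, S8, N9 and C6, and at them C6-O1 and S8-C4 break while C6-N9 and C4-O1 gain bond order. The labelled atoms bear 0.22 e less charge, whatever its sign, at the transition state than at the reactant end of the path. Take 100 steps computed alike whose labelled atoms bear over 0.10 e less charge, signs aside, at the transition state: acetonitrile in the conductor-like model lowers the barrier in 31 of them, leaves it about the same in 35 and raises it in 34; this step is among the 31 with the lower barrier; in SMD acetonitrile lowers this step's barrier.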